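Start with what the forecaster could see, and what not. It saw two drawn reactants, `[H]/[N:5]=[C:4](/C)N` and `[H]/N=[C:6](/N)[N:1](C)C`, the drawn product `[H]/N=[C:6](/N)[C:4](C)(N)[NH:5][N:1](C)C`, and the bonds that change between them. It saw no geometry of the saddle point and no energy. You are in the same position for a moment, so read the drawings with me.

In the first reactant C4 is doubly bonded to N5 and carries a methyl group and an amino group. In the second reactant C6 carries an imino nitrogen, an amino group and N1, and N1 bears two methyl groups. In the product N1 sits on N5, and C6 sits on C4. So C6-C4 forms, N1-N5 forms, N1-C6 breaks, and C4-N5 drops to a single bond. Which atoms make up the reacting ring at the transition state? C6, N1, N5 and C4, a ring of four atoms.

How did the forecaster get from there to a barrier? The forecaster reasoned that a four-membered exchange between two closed-shell molecules has no favourable orbital arrangement. It reasoned that the conjugation around C6 strengthens the bond to N1 and would have to be given up. It thought that the conjugation at C4 would go as well when that carbon becomes tetrahedral. The forecaster argued that the two nitrogens both bear lone pairs and should repel each other, and that the bond between them would be weak. The forecaster judged both carbons to be electrophilic, so it expected a mismatch of polarity on both new bonds. From all of this it expected a very high barrier.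

And the geometry? The forecaster pictured the dimethylamino group as largely detached from C6 and C6 as closing on C4. It expected the carbon-carbon contact to be the tighter of the two new ones and the nitrogen-nitrogen contact to be the wider. The forecaster concluded that the transition state should be late.

The saddle point and the energies are the RGD1 data set's: electronic energies at B3LYP-D3/TZVP in the gas phase, each side as the set optimised it, each molecule on its own. The set assigned the saddle point to this reaction with a trained classifier and reports no path followed from it at a DFT level. Bond orders (Wiberg, IAO basis) and IAO charges are ours, at B3LYP-D3(BJ)/def2-SVP on the set's geometries.

Take the new carbon-carbon bond to begin with. The optimised saddle point has C6-C4 measuring 1.94 Å at the transition state. The forecast of 1.85 Å for C6-C4 came out 0.09 Å too short, which counts as a hit. What about the two nitrogens? The same structure shows N1-N5 measuring 1.86 Å. On that distance, the forecast of 1.95 Å for N1-N5 came out 0.09 Å too long, which counts as a hit. But the guess that the carbon-carbon contact would be tighter than the nitrogen-nitrogen contact does not hold. The breaking bond completes the ring, with N1-C6 measuring 1.64 Å.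

Lengths are one measure; bond orders are another. In the Wiberg analysis, the bond order of C6-C4 at the transition state, 0.48, is smaller than that of N1-N5, 0.57. Beside them stand a bond order of 0.73 for N1-C6 at the transition state and a bond order of 1.21 for C4-N5.

How far has each bond come between the reactant picture and the product picture? For the two forming bonds, C6-C4 has made 53% of its change in bond order at the transition state, and N1-N5 has made 58% of its change in bond order. For the breaking one, N1-C6 has made 34% of its change in bond order. So the dimethylamino group is less detached from C6 than the forecaster pictured. On average the three forming and breaking bonds stand at 48% of their change in bond order. As to where the saddle point stands between the two sides, the blind forecast that the transition state would be late does not hold: the saddle point is central.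

Now the energies, and you want three of them. Between reactants and product the calculation finds a reaction energy of 17.0 kcal/mol. For the way back there is a reverse barrier above the product that comes to 73.6 kcal/mol. How high is the forward climb? The data set has a 90.6 kcal/mol barrier above the separate reactants. The blind forecast of 95.0 kcal/mol for the barrier came out 4.4 kcal/mol too high.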